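`CC(C)[N:2]=[N+:4]=[N-:5].C[C:3]1=[CH:9]C1`

The reacting atoms close a ring of five: N2, N4 and N5 from the azide, C3 and C9 from the alkene. The azide is `CC(C)[N:2]=[N+:4]=[N-:5]`, with an isopropyl group on N2 and the formal charges on N4 and N5. Its partner is `C[C:3]1=[CH:9]C1`, a three-membered carbon ring whose double bond joins C3, which carries a methyl group, to C9, which carries a hydrogen.

The product is `CC(C)[N:2]1[N:4]=[N:5][C@@H:9]2C[C@:3]12C`. Reading one drawing against the other gives the list of changes. N2-C3 forms and N5-C9 forms. C3-C9 drops to a single bond, and so does N2-N4. The small carbon ring stays intact and ends up sharing the C3-C9 edge with the new nitrogen-containing ring.

Several things are open once the list is written down. Does the path have a resting place between the two ring closures? How tall is the climb? Where on the path does its top lie? And how do the two new bonds stand relative to each other at that top?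

Two conventions are needed before the walk begins. For everything said about how far a bond has come, the bond orders are of Wiberg's kind, in the IAO basis. For the heights, energies are given in electronic energy at B3LYP-D3(BJ)/def2-SVP in the gas phase, unless something else is named, and a barrier is counted from the complex of the two partners.

What is the overall shape of the route? In the calculation, the path runs in one stage.

Now to the reactant side of the stretch. The things to look at there are the two gaps between nitrogen and carbon, one at the isopropyl-bearing end of the azide and one at its terminal end, and the energy paid for holding the atoms at those distances. The computed path shows that at 26% of the stretch of the path in which the bonds change the electronic energy at B3LYP-D3(BJ)/def2-SVP in the gas phase is 13.6 kcal/mol above the complex of the two partners, with N2-C3 at 2.30 Å (bond order 0.19), N5-C9 at 2.31 Å (0.21).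

Where is the top of the hill? Following the energy along the path, the transition state comes at 32% of the stretch of the path in which the bonds change. Judged by how far the bond changes have come, the transition state is early.

How tall is that top? The saddle point stands for a barrier of 14.0 kcal/mol in electronic energy above the complex of the two partners at B3LYP-D3(BJ)/def2-SVP in the gas phase. A single-point energy on the same geometries yields a barrier of 18.3 kcal/mol in electronic energy above the complex of the two partners at ωB97M-V/def2-TZVP//B3LYP-D3(BJ)/def2-SVP in the gas phase.

Which of the two new bonds has come further at the top? By the computed bond orders, at the transition state, N5-C9 and N2-C3 are about equally far along.

And where does each of them pass the middle of its own change? For the bond at the methyl-bearing carbon, N2-C3 reaches half of its change at 53% of the stretch of the path in which the bonds change. For the bond at the terminal nitrogen, N5-C9 reaches half of its change at 50% of that stretch.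

What remains is the product end of the stretch. The same two contacts are the ones to watch, now as ring bonds of the bicyclic product, along with the position of the energy relative to the starting complex. Close to the end, at 96% of the stretch of the path in which the bonds change the electronic energy at B3LYP-D3(BJ)/def2-SVP in the gas phase is 35.5 kcal/mol below the complex of the two partners, with N2-C3 at 1.59 Å (bond order 0.91), N5-C9 at 1.51 Å (0.99).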